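Bonds to make and break in `C[Si:1](C)(C)[N:2](c1ccc(C#N)cc1)[CH:5]=[O:6]>>C[Si:1](C)(C)[O:6]/[CH:5]=[N:2]/c1ccc(C#N)cc1`: Si1-O6 forms, Si1-N2 breaks, and in the same step N2-C5 rises to a double bond and C5-O6 drops to a single bond. The reactant is a formamide with no hydrogen on nitrogen. N2 carries three groups: a trimethylsilyl group through Si1, a formyl group through C5, and a benzene ring. That ring has a cyano group para to N2 and nothing else on it apart from hydrogens. Si1 has four neighbours, three methyl groups and N2. C5 has three, namely N2, O6 and one hydrogen. O6 is bonded to C5 alone. Read along the backbone, Si1, N2, C5 and O6 make a chain of four atoms with silicon at one end and oxygen at the other, and the silyl group has to cross from N2 to O6. The reaction runs within one molecule, with no second reagent in the drawing. In the product O6 bears Si1 and C5, and N2 has two neighbours, C5 and the ring carbon.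

31 reactions that we have computed ourselves make up a card (a summary in numbers, counted over reactions of one class) of this reaction's class: each is, as drawn, a 1,3-shift of a silyl group from nitrogen to oxygen; without exception they start from a carboxamide with a silyl group on nitrogen; each holds 12 to 18 non-hydrogen atoms in all. All energies here are electronic, at ωB97M-V/def2-TZVP//B3LYP-D3(BJ)/def2-SVP in the gas phase, and a barrier is measured from the minimum at the reactant end of the path. The card's barriers: median 18.5 kcal/mol; eight in ten from 12.9 kcal/mol to 20.1 kcal/mol. Estimating each member by the median of all the others gives a mean absolute error of 2.6 kcal/mol, and 55% of the members come out within two kcal/mol. Without this reaction in the count the card's median, its estimate, is 18.5 kcal/mol. The barrier that the calculation finds for this reaction is 18.2 kcal/mol. Against the card's middle eight tenths this barrier lies inside the span. The estimate is 0.3 kcal/mol too high; this miss is smaller than the card's mean error, 2.6 kcal/mol. At the saddle point, Si1-O6 measures 1.99 Å to 2.06 Å in eight of ten of the card's reactions, 2.04 Å by the card's estimate and 2.06 Å in the calculation; Si1-N2 measures 2.02 Å to 2.11 Å in eight of ten of the card's reactions, 2.08 Å by the card's estimate and 2.09 Å in the calculation.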